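Student: What happens in the addition of `[N:1]#[N:4]` to `[H]/N=C\C=[N:2]\[H]`, and how high is its barrier at each level of theory used?

Tutor: Start with the bonds. N1-N2 forms and N4-H2 forms, while N2-H2 breaks. In the drawn structures the N1-N4 bond is triple in the reactant `N#N` and double in the product `[H]\N=C/C=N\N=N/[H]`. Read the labelled reaction to see where each atom ends up: `[H]/N=C\C=[N:2]\[H].[N:1]#[N:4]>>[H]\N=C/C=[N:2]\[N:1]=[N:4]/[H]`. The imine nitrogen N2 gives up its hydrogen H2 and takes N1 as its new neighbour, and H2 ends up on N4, the other atom of the incoming molecule. The second imine group of `[H]/N=C\C=[N:2]\[H]` appears on no list of changing bonds. At the saddle point the reacting atoms N1, N2, H2 and N4 form a ring of four atoms.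

Now to the energies, and here a convention is needed: the level is B3LYP-D3(BJ)/def2-SVP in the gas phase and the energies are given in electronic energy, unless something else is named; a barrier is counted from the separated molecules. The saddle point and the minima on both sides were optimised at that level alone, and each further level is a single point on those structures. What does leaving the geometry's own level do to the barrier? Take the closest name to begin with: in electronic energy in the gas phase, the change from B3LYP-D3(BJ)/def2-SVP to B3LYP/def2-SVP//B3LYP-D3(BJ)/def2-SVP raises the barrier, counted from the separated molecules, by 2.6 kcal/mol. Then comes the level with another functional and another basis set: in electronic energy in the gas phase, the change from B3LYP-D3(BJ)/def2-SVP to ωB97M-V/def2-TZVP//B3LYP-D3(BJ)/def2-SVP raises the barrier, counted from the separated molecules, by 12.2 kcal/mol. And how high are the barriers themselves? In the same sequence of levels, on the geometries optimised at B3LYP-D3(BJ)/def2-SVP, the saddle point's and those of the minima on both sides, the barrier in electronic energy above the separated molecules in the gas phase comes to 81.9 kcal/mol at B3LYP-D3(BJ)/def2-SVP, 84.5 kcal/mol at B3LYP/def2-SVP and 94.2 kcal/mol at ωB97M-V/def2-TZVP.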